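`CC(C)[O:5][C:7]1(CC2CC2)[N:8]=[N:2]1`

Look at what sits on C7 in the reactant, `CC(C)[O:5][C:7]1(CC2CC2)[N:8]=[N:2]1`. C7 is part of a three-membered ring with N8 and N2, and those two nitrogens are joined by a double bond. What else does C7 carry? It carries O5, which bears an isopropyl group, and a methylene carbon, which bears a cyclopropyl ring.

Now the whole step as drawn: `CC(C)[O:5][C:7]1(CC2CC2)[N:8]=[N:2]1>>CC(C)[O:5][C:7]CC1CC1.[N:8]#[N:2]`. Two bonds must break, C7-N8 and C7-N2. N8-N2 is drawn double on the left and triple on the right, and C7 keeps O5 and the methylene carbon. The step drawn here, read from left to right, is a loss of dinitrogen from a diazirine to a carbene.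

What do you want to know? How high is the saddle point, where does the reaction energy come out, and how far do these numbers differ from level to level? The saddle point and the minima on both sides were optimised at B3LYP-D3(BJ)/def2-SVP, and every other level you meet here is a single point on those structures. The level is B3LYP-D3(BJ)/def2-SVP in the gas phase, the energies are given in electronic energy and a barrier is counted from the reactant at its lowest located minimum, unless something else is named.

So how high is the saddle point? The calculation gives a 28.4 kcal/mol barrier above the reactant at its lowest located minimum, in electronic energy at B3LYP-D3(BJ)/def2-SVP in the gas phase. For the two sides of the step, you get a reaction energy that comes to 5.3 kcal/mol between the separate, relaxed molecules of the two sides, in electronic energy at B3LYP-D3(BJ)/def2-SVP in the gas phase.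

Now keep the same functional and take a new basis set. The computed answer is a 24.6 kcal/mol barrier above the reactant at its lowest located minimum, in electronic energy at B3LYP-D3(BJ)/def2-TZVP//B3LYP-D3(BJ)/def2-SVP in the gas phase. Set against B3LYP-D3(BJ)/def2-SVP, B3LYP-D3(BJ)/def2-TZVP//B3LYP-D3(BJ)/def2-SVP lowers the barrier, counted from the reactant at its lowest located minimum, by 3.8 kcal/mol; both barriers are in electronic energy in the gas phase. And the reaction energy? Here you find a reaction energy that comes to -2.5 kcal/mol between the separate, relaxed molecules of the two sides, in electronic energy at B3LYP-D3(BJ)/def2-TZVP//B3LYP-D3(BJ)/def2-SVP in the gas phase.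

Next, change the functional and the basis set. What does M06-2X/6-311+G(d,p) give? The calculation arrives at a 33.4 kcal/mol barrier above the reactant at its lowest located minimum, in electronic energy at M06-2X/6-311+G(d,p)//B3LYP-D3(BJ)/def2-SVP in the gas phase. Set against B3LYP-D3(BJ)/def2-SVP, M06-2X/6-311+G(d,p)//B3LYP-D3(BJ)/def2-SVP raises the barrier, counted from the reactant at its lowest located minimum, by 5.0 kcal/mol; both barriers are in electronic energy in the gas phase. Beside it stands a reaction energy that comes to 2.9 kcal/mol between the separate, relaxed molecules of the two sides, in electronic energy at M06-2X/6-311+G(d,p)//B3LYP-D3(BJ)/def2-SVP in the gas phase.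

Now take a third functional on that same basis set, ωB97X-D/6-311+G(d,p). What comes out? You have a 32.1 kcal/mol barrier above the reactant at its lowest located minimum, in electronic energy at ωB97X-D/6-311+G(d,p)//B3LYP-D3(BJ)/def2-SVP in the gas phase. Set against B3LYP-D3(BJ)/def2-SVP, ωB97X-D/6-311+G(d,p)//B3LYP-D3(BJ)/def2-SVP raises the barrier, counted from the reactant at its lowest located minimum, by 3.7 kcal/mol; both barriers are in electronic energy in the gas phase. For the two sides, there is a reaction energy that comes to 2.9 kcal/mol between the separate, relaxed molecules of the two sides, in electronic energy at ωB97X-D/6-311+G(d,p)//B3LYP-D3(BJ)/def2-SVP in the gas phase.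

One level remains, ωB97X-D/def2-TZVP, the third functional on the basis set of the second level. Its saddle point comes out as a 31.4 kcal/mol barrier above the reactant at its lowest located minimum, in electronic energy at ωB97X-D/def2-TZVP//B3LYP-D3(BJ)/def2-SVP in the gas phase. The two sides stand at a reaction energy that comes to 1.6 kcal/mol between the separate, relaxed molecules of the two sides, in electronic energy at ωB97X-D/def2-TZVP//B3LYP-D3(BJ)/def2-SVP in the gas phase. Set against B3LYP-D3(BJ)/def2-SVP, ωB97X-D/def2-TZVP//B3LYP-D3(BJ)/def2-SVP raises the barrier, counted from the reactant at its lowest located minimum, by 3.0 kcal/mol; both barriers are in electronic energy in the gas phase.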